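`O=C(O[C@@H]1CS[S@+]([O-])C1)c1ccc[c:1]([Br:4])c1.[Cu:3]<-1([N:2]2C(CCC2)=O)<-[n]2ccc(cc2-c2[n]1ccc(c2)C(C)(C)C)C(C)(C)C`

Our organic partner is an aryl bromide, with Br4 bound to carbon C1 of a benzene ring. An ester stands meta to C1, and its alcohol side is a five-membered ring holding two bonded sulfur atoms, one of which carries an oxygen. Here is that aryl bromide with its copper complex: `O=C(O[C@@H]1CS[S@+]([O-])C1)c1ccc[c:1]([Br:4])c1.[Cu:3]<-1([N:2]2C(CCC2)=O)<-[n]2ccc(cc2-c2[n]1ccc(c2)C(C)(C)C)C(C)(C)C>>[Cu:3]<-1([N:2]2CCCC2=O)(<-[n]2c(-c3[n]1ccc(C(C)(C)C)c3)cc(C(C)(C)C)cc2)([Br:4])[c:1]1cc(C(=O)O[C@@H]2CS[S@@+](C2)[O-])ccc1`. The step is the cleavage of an aryl-halogen bond at a neutral copper complex, an oxidative addition. As drawn, Cu3-C1 and Cu3-Br4 form, and C1-Br4 breaks. The structures and energies were produced by a neural network potential, OrbMol v2. At the start Cu3 holds di-tert-butylbipyridine and a deprotonated pyrrolidinone. At the start the two drawn molecules make up a single complex, and the aryl halide is not yet bound to Cu3 at the start, and its approach is part of the climb.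

The forecaster was given the drawing, the kind of step, the method and a note on the starting form, but no number. The forecaster took the neutral copper centre as about as electron-rich as this metal gets, with alkyl groups pushing density onto the bipyridine nitrogens and the anionic N2 donating strongly. Even so, it judged the climb to the oxidised metal costly, as the contracted d-shell held its electrons tightly. The meta ester, it reasoned, pulled density from the arene and helped a little by lowering the carbon-bromine antibonding orbital, while the sulfur ring counted only through a weak inductive pull and its dipole. Bromide as a fair leaving group pointed it to a concerted saddle point with some charge flowing into Br4. It judged the barrier substantial, as the relaxed start had to distort while the arene approached, and it placed any dispersion contact already in the reference minimum. The forecaster judged that the crowded product repaid the broken bond only in part, which made the step uphill. It put the saddle point fairly late, with Cu3-C1 almost formed and C1-Br4 well stretched.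

OrbMol v2 was fitted to ωB97M-V/def2-TZVPD; a small network trained at this level on similar steps corrected its electronic energies. All three points were computed with paired spins, as a singlet. Zero-point energy is left out of the electronic energies. Gas-phase electronic energy is meant, measured from the starting form. The calculation found a climb of 30.4 kcal/mol to the saddle point. The start is one located arrangement of the partners, in one conformer, which need not be the lowest. The forecast of 29.0 kcal/mol for the barrier came out 1.4 kcal/mol too low. The end lies 20.5 kcal/mol above the start, and on the end minus the start the forecaster said 10.0 kcal/mol, which is 10.5 kcal/mol too low. The end carries a return barrier of 9.9 kcal/mol.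

Then the geometry. C1-Br4 stands at 2.24 Å in the transition state, against 1.90 Å before the step and 2.94 Å after the step; for C1-Br4 at the saddle the guess stood at 2.25 Å, 0.01 Å too long. Cu3-C1 is 2.04 Å in the transition structure and 1.89 Å after the step; on Cu3-C1 at the saddle the forecaster offered 2.01 Å, which is 0.03 Å too short. Cu3-Br4 is 2.39 Å at the saddle point and 2.32 Å after the step, and the angle C1-Cu3-Br4 is 60° at the transition state and 88° after the step. At the saddle point Cu3-N2 is 1.96 Å, after the step 1.88 Å, and the angle N2-Cu3-C1 goes from 94° at the transition state to 84° after the step. Only this step of the cycle was calculated. One nitrogen of the chelating ligand is held only loosely by copper once this step has ended.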